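`Fc1ccc([C:2]#[N+:7][CH2-:1])cc1.C/[CH:9]=[CH:3]\C(F)(F)F`

Let us put the two molecules on the board and read them. In the left one, C2 carries the fluorophenyl ring and is joined by a triple bond to N7, which bears the formal positive charge; N7 is joined to C1, a methylene end with the formal negative charge. C2 and C1 are thus the two ends of a three-atom unit. In the other molecule, C9 carries a methyl group, C3 carries a trifluoromethyl group, and a double bond joins the two, each with one hydrogen.

Here is the reaction as drawn: `Fc1ccc([C:2]#[N+:7][CH2-:1])cc1.C/[CH:9]=[CH:3]\C(F)(F)F>>C[C@@H:9]1[C:2](c2ccc(F)cc2)=[N:7][CH2:1][C@@H:3]1C(F)(F)F`. The step drawn here, read from left to right, is a 1,3-dipolar cycloaddition of a nitrile ylide to an alkene.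

Now we compare the two sides. Two bonds form: C2-C9 joins the end bearing the fluorophenyl ring to the carbon bearing the methyl group, and C1-C3 joins the methylene end to the carbon bearing the trifluoromethyl group. C9-C3 drops to a single bond. The carbon-nitrogen triple bond on the left is drawn as a double bond on the right, and the formal charges are gone. The product holds a five-membered ring, with stereocentres drawn at two of its carbons.

We are going to walk along the path from the reactant end. A word on the energies: unless something else is named, an energy here is an electronic energy at B3LYP-D3(BJ)/def2-SVP in the gas phase and a barrier is counted from the complex of the two partners. As for the bonds, the bond orders are of Wiberg's kind, in the IAO basis and the charges are IAO charges.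

Our eyes go to the atom pairs C2 and C9, C1 and C3. 24% of the way along the stretch of the path in which the bonds change, the electronic energy at B3LYP-D3(BJ)/def2-SVP in the gas phase lies 4.0 kcal/mol above the complex of the two partners; C2-C9 measures 2.58 Å (bond order 0.12), C1-C3 measures 2.84 Å (0.08).

Where does the transition state lie? The transition state comes at 42% of the stretch of the path in which the bonds change. How high is that saddle point? The calculation gives a 5.4 kcal/mol barrier above the complex of the two partners, in electronic energy at B3LYP-D3(BJ)/def2-SVP in the gas phase. Beside it stands a 7.2 kcal/mol barrier above the complex of the two partners, in electronic energy at ωB97M-V/def2-TZVP//B3LYP-D3(BJ)/def2-SVP in the gas phase. How far have the new bonds come there, counted by bond order? The two forming bonds have made 22% of their change in bond order at the transition state, on average: by that measure (under 40% early, over 60% late) it is early; where it lies on the way, in per cent of the stretch, is another measure.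

On the other side of the saddle point we stay with the same atoms, C2 and C9, C1 and C3. 76% of the way along the stretch of the path in which the bonds change, the electronic energy at B3LYP-D3(BJ)/def2-SVP in the gas phase lies 15.0 kcal/mol below the complex of the two partners; C2-C9 measures 2.00 Å (bond order 0.73), C1-C3 measures 2.03 Å (0.71). From the point at 76% of that stretch the energy has 52.5 kcal/mol yet to fall to the minimum at the product end of the path. The computed step has a reaction energy of -67.5 kcal/mol between the minima at the two ends of the path, in electronic energy at B3LYP-D3(BJ)/def2-SVP in the gas phase.

Do C2-C9 and C1-C3 change one after the other, or as a pair? Along the path C2-C9 and C1-C3 change together. C2-C9 has made half of its change by 59% of the stretch of the path in which the bonds change, and C1-C3 has made half of its change by 62% of that stretch. This step's reaction energy is better taken from ωB97M-V/def2-TZVP, which on the same geometries gives -75.0 kcal/mol.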